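The substrate `Cn1cc(/C=C2\C(=O)NN=C2c2cnns2)c2c1ccc[c:6]2[Cl:3]` carries Cl3 on C6, a carbon of its six-membered ring. One neighbour of C6 is a ring-fusion carbon. That carbon is bonded to the carbon of the five-membered nitrogen ring that bears the alkene side chain. The other neighbour of C6 is a ring carbon with one hydrogen. The pyrazolide `c1cn[n-:9]c1` brings its formal negative charge on N9, and the step as drawn is `Cn1cc(/C=C2\C(=O)NN=C2c2cnns2)c2c1ccc[c:6]2[Cl:3].c1cn[n-:9]c1>>Cn1cc(/C=C2\C(=O)NN=C2c2cnns2)c2c1ccc[c:6]2-[n:9]1cccn1.[Cl-:3]`.

What happens here is an attack of an anionic nucleophile at a halogen-bearing aromatic carbon.

Which bonds change? C6-N9 forms and C6-Cl3 breaks, and chloride is the other product.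

What should that cost? The forecaster reasoned that the ring nitrogen would work against attack at C6. It thought the acceptor unit on the neighbouring ring would help only through inductive and field effects. It judged the pyrazolide to be a weak nucleophile. The forecaster argued that binding between the two partners would be partly given up at the saddle point. It expected that loss to raise the barrier.

What shape should the transition state have? The forecaster pictured a single concerted displacement on a weakly activated ring. It expected C6-N9 to be nearly formed. It also expected C6-Cl3 to be clearly stretched.

Now the calculation. GFN2-xTB supplied charges and Wiberg bond orders. The bond to chlorine in the reactant and the new bond in the product serve as yardsticks: C6-Cl3 at 1.74 Å at the start of the path and C6-N9 at 1.42 Å at the end of the path. The saddle point itself has lengths of 1.94 Å for C6-N9 and 1.79 Å for C6-Cl3 at the saddle point. On the forming bond, the forecast of 1.85 Å for C6-N9 turned out 0.09 Å too short. The forecast of 2.15 Å for C6-Cl3 was 0.36 Å too long. The bond orders of this structure give C6-N9 with a bond order of 0.42, beside C6-Cl3 with a bond order of 0.90.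

Which partner gives electrons? The pyrazolide has given up charge at the transition state, and the substrate has taken up charge at the transition state.

What is the barrier?

A neural network potential named OrbMol v2 supplied the coordinates and energies. The scale is gas-phase electronic energy, from the two partners' complex, save where noted. The climb comes out as a 20.2 kcal/mol barrier. The blind guess of 30.0 kcal/mol for the barrier proved 9.8 kcal/mol too high. One starting conformer underlies the barrier.

Where do the products lie? The step closes with a -32.6 kcal/mol reaction energy from the first minimum to the last, the products staying together as one complex. The potential approximates ωB97M-V/def2-TZVPD. The energy of the saddle point was lowered by three tenths of a kcal/mol, to match DFT on similar steps.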